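`COC(=O)C[C@@:8]1(C(F)(F)F)[CH2:3][C:1](=O)[O:6]1`

Bonds to track in this step are C3-C1 and C8-O6, which have to break, in the reaction as drawn: `COC(=O)C[C@@:8]1(C(F)(F)F)[CH2:3][C:1](=O)[O:6]1>>COC(=O)C[C:8](C(F)(F)F)=[CH2:3].O=[C:1]=[O:6]`.

As drawn, from left to right, this step is a loss of carbon dioxide from a beta-lactone ([2+2] cycloreversion to an alkene).

The left side is one molecule, built on a four-membered ring of C8, C3, C1 and O6. C1 is the lactone's carbonyl carbon, double-bonded to an oxygen outside the ring and singly bonded to the ring oxygen O6. O6 links C1 to C8. C3 is a ring methylene joining C1 to C8. Besides its two ring bonds, C8 carries the trifluoromethyl group and a methylene arm that ends in a methyl ester, and it is the stereocentre of the drawing.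

The right side is two molecules. One is carbon dioxide, with C1 at its centre between O6 and the former carbonyl oxygen. The other is an open-chain alkene, in which C3 is a terminal methylene double-bonded to C8. On the product side, C3-C1 and C8-O6 are gone. C3-C8 rises to a double bond, and O6-C1 rises to a double bond. No atom pair is newly joined. C8 now has three neighbours, the trifluoromethyl carbon, the arm's methylene and C3, and the stereocentre is gone.

All energies are electronic energies in the gas phase; a reaction energy is the difference between the separate, relaxed molecules of the two sides; the two levels differ in how the energy is computed, not in the structures: the geometries are those of B3LYP-D3(BJ)/def2-SVP.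

For this step the calculation gives a reaction energy of -7.5 kcal/mol at B3LYP-D3(BJ)/def2-SVP and of -7.4 kcal/mol at ωB97M-V/def2-TZVP: a shift of +0.1 kcal/mol.

Among the 172 steps counted for this class, the shift has its median at +1.2 kcal/mol; +0.3 kcal/mol to +1.7 kcal/mol holds eight of ten; among those counted, this step lies under that span.

For a further step in this class, the estimate of the reaction energy at ωB97M-V/def2-TZVP is the value at B3LYP-D3(BJ)/def2-SVP plus 1.2 kcal/mol, usually to within 0.9 kcal/mol, that span's farthest reach from its median; what the margin covers is the shift's spread among the counted steps, not the error of either level.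

Applied to this step, the rule turns -7.5 kcal/mol into -6.3 kcal/mol (plus 1.2 kcal/mol), against -7.4 kcal/mol at ωB97M-V/def2-TZVP; the two values lie 1.1 kcal/mol apart, outside the margin.

How often such an estimate holds was counted on some computed cases of the class; for further cases it may hold less often.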